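In `C[C:3](C)([CH2:4]C#N)[N+:8](C)(C)[O-:2]`, C3 carries two methyl groups and is bonded to N8, which bears a formal positive charge, two methyl groups of its own and the formally negative O2. C4 stands next to C3 and carries H4 and the cyano group. The other member, `C[C:3](C)([CH2:4]C(F)(F)F)[N+:8](C)(C)[O-:2]`, has the trifluoromethyl group on C4 and differs in nothing else.

As drawn, the cyano member reacts as `C[C:3](C)([CH2:4]C#N)[N+:8](C)(C)[O-:2]>>C[C:3](C)=[CH:4]C#N.C[N:8](C)[OH:2]`. H4-O2 forms, while H4-C4 and C3-N8 break. C4-C3 rises to a double bond. The varied group stands on C4, one of the atoms of a bond that breaks.

What should that group do? The forecaster reasoned that O2 would take up H4 somewhat ahead of the C3-N8 cleavage and that C4 would develop some negative charge. It argued that whatever stabilised this charge would lower the barrier. The forecaster expected the trifluoromethyl group to act by induction alone. It expected the cyano group to act by induction too and to spread the charge into its pi system. The cyano group should also conjugate with the forming C3-C4 double bond. The forecaster concluded that the cyano member would have the lower barrier by a gap coming mainly from this stabilised charge on C4.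

The setting, unless another is named: electronic energy, ωB97M-V/def2-TZVP//B3LYP-D3(BJ)/def2-SVP, the gas phase, with a barrier measured from the reactant at its lowest located minimum. The blind forecast that the cyano member would have the lower barrier holds: the barrier in electronic energy above the reactant at its lowest located minimum at ωB97M-V/def2-TZVP//B3LYP-D3(BJ)/def2-SVP in the gas phase for the cyano member, 17.2 kcal/mol, is lower than that for the trifluoromethyl member, 19.9 kcal/mol. In the calculation, the barrier in electronic energy above the reactant at its lowest located minimum at ωB97M-V/def2-TZVP//B3LYP-D3(BJ)/def2-SVP in the gas phase of the cyano member lies 2.7 kcal/mol below that of the trifluoromethyl member. On the size of that difference, the blind forecast of 4.0 kcal/mol for the gap by which the cyano member would lie below the other, both barriers taken in electronic energy above the reactant at its lowest located minimum at ωB97M-V/def2-TZVP//B3LYP-D3(BJ)/def2-SVP in the gas phase, came out 1.3 kcal/mol too large, which counts as a hit.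

The group stands on C4. The next thing to ask is what H4-C4 and H4-O2 have done at each transition state. The bond orders are of Wiberg's kind, in the IAO basis and the charges are IAO charges, at B3LYP-D3(BJ)/def2-SVP. The two members are about the same in the share of its change in bond order that H4-O2 has made, the share of its change in bond order that H4-C4 has made, the charge on H4, the charge on C4 and the charge on O2, all at the transition state. Along the path, the transition state is central in both members.

How do the bonds stand against one another within each member? At the transition state of the cyano member, H4-C4 and H4-O2 are about equally far along. At the transition state of the trifluoromethyl member, H4-O2, H4-C4 and C3-N8 are about equally far along.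

What of C3-N8, the bond that starts at the neighbour of C4? In the calculation, the share of its change in bond order that C3-N8 has made at the transition state of the cyano member, 37%, is smaller than that at the transition state of the trifluoromethyl member, 50%. The two atoms of that bond carry charges as well. The charge on C3 at the transition state of the cyano member, 0.14 e, is more positive than that at the transition state of the trifluoromethyl member, 0.11 e, and the charge on N8 at the transition state of the cyano member, 0.15 e, is more positive than that at the transition state of the trifluoromethyl member, 0.11 e.

Where does the step end? The reaction energy in electronic energy between the separate, relaxed molecules of the two sides at ωB97M-V/def2-TZVP//B3LYP-D3(BJ)/def2-SVP in the gas phase for the cyano member, 0.9 kcal/mol, is lower than that for the trifluoromethyl member, 3.0 kcal/mol.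

How does the barrier go with the share of its change that C3-N8 has made at the transition state?

In this pair the lower barrier in electronic energy above the reactant at its lowest located minimum at ωB97M-V/def2-TZVP//B3LYP-D3(BJ)/def2-SVP in the gas phase goes with the smaller share of its change in bond order that C3-N8 has made at the transition state.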